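`C/[N+:1]([CH2-:7])=[CH:2]/[C:9](C)=O.[CH:6]#[CH:4]`

Both reactions start from an azomethine ylide in which N1 carries a methyl group and links C7, a methylene end with a formal negative charge, to C2 through a double bond. C2 bears one hydrogen and one other group: an acetyl group in the acetyl member, `[CH2-:7]/[N+:1](C)=[CH:2]\[C:9](C)=O`, and a vinyl group in the vinyl member, `C=C/[CH:2]=[N+:1](\[CH2-:7])C`. The partner in both is `[CH:6]#[CH:4]`. Two bonds form, C2-C6 and C7-C4, so a five-membered ring closes, the N1-C2 double bond drops to a single bond and the triple bond of the partner ends as the double bond of the ring. The one change sits on an atom that gains a bond.

The forecaster reasoned that an alkyne with no activating group would take electrons from the filled orbital of the ylide. It expected the acetyl group to pull density out of the ylide and to lower that orbital. The forecaster argued that the vinyl group would extend the pi system and leave the charge available for bonding. The forecaster concluded that the vinyl member would have the lower barrier, and it guessed the size of the gap as well.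

The level is ωB97M-V/def2-TZVP//B3LYP-D3(BJ)/def2-SVP in the gas phase, the energies are given in electronic energy and a barrier is counted from the separated molecules, unless something else is named. Concerning the order of the two barriers, the blind forecast that the vinyl member would have the lower barrier holds: the barrier in electronic energy above the separated molecules at ωB97M-V/def2-TZVP//B3LYP-D3(BJ)/def2-SVP in the gas phase for the vinyl member, 1.1 kcal/mol, is lower than that for the acetyl member, 5.9 kcal/mol. The blind forecast of 4.0 kcal/mol for the gap by which the vinyl member would lie below the other, both barriers taken in electronic energy above the separated molecules at ωB97M-V/def2-TZVP//B3LYP-D3(BJ)/def2-SVP in the gas phase, came out 0.8 kcal/mol too small, which counts as a hit. In the calculation, the barrier in electronic energy above the separated molecules at ωB97M-V/def2-TZVP//B3LYP-D3(BJ)/def2-SVP in the gas phase of the vinyl member lies 4.8 kcal/mol below that of the acetyl member. With the method of the geometries alone, the barrier in electronic energy above the separated molecules at B3LYP-D3(BJ)/def2-SVP in the gas phase for the vinyl member, -0.6 kcal/mol, is lower than that for the acetyl member, 2.9 kcal/mol.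

Now the two transition states. Bond orders are Wiberg bond orders in the IAO basis and charges are IAO charges, at B3LYP-D3(BJ)/def2-SVP. The transition state is early in both members, and the two members are about the same in the mean share of their change in bond order that the two forming bonds have made and the charge on C4, all at the transition state. The varied group stands on C2, one end of the forming C2-C6 bond. What charge does that atom carry? At C2, the charge on C2 at the transition state of the vinyl member, -0.13 e, is more positive than that at the transition state of the acetyl member, -0.19 e. At the other end of that bond, the acetyl member has a charge of -0.22 e on C6 at the transition state of the acetyl member, and the vinyl member has a charge of -0.24 e on C6 at the transition state of the vinyl member. The remaining forming bond is C7-C4, and its end on the ylide is C7. At C7, the charge on C7 at the transition state of the acetyl member, -0.21 e, is more positive than that at the transition state of the vinyl member, -0.28 e. For the evenness of the bond changes, the acetyl member shows a synchronicity of 0.81 at the transition state of the acetyl member, and the vinyl member shows a synchronicity of 0.86 at the transition state of the vinyl member.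

The step ends in the ring products, `C[C:9](=O)[C@H:2]1[CH:6]=[CH:4][CH2:7][N:1]1C` for the acetyl member and `C=C[C@H:2]1[CH:6]=[CH:4][CH2:7][N:1]1C` for the vinyl member. Between these two ends, the reaction energy in electronic energy between the separate, relaxed molecules of the two sides at ωB97M-V/def2-TZVP//B3LYP-D3(BJ)/def2-SVP in the gas phase for the vinyl member, -82.9 kcal/mol, is lower than that for the acetyl member, -72.0 kcal/mol. Does the charge on C7 at the transition state go along with the barrier here? In this pair the lower barrier in electronic energy above the separated molecules at ωB97M-V/def2-TZVP//B3LYP-D3(BJ)/def2-SVP in the gas phase goes with the more negative charge on C7 at the transition state.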